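`[CH:5]#[N+:6][O-:4].COc1ccc(C[C:1]#[CH:2])cc1`

Five atoms make up the ring in which the bonds change: C5, N6 and O4 of one partner, C1 and C2 of the alkyne. The hydrogen member, drawn with its labels, shows them: `[CH:5]#[N+:6][O-:4].COc1ccc(C[C:1]#[CH:2])cc1>>COc1ccc(C[c:1]2[cH:5][n:6][o:4][cH:2]2)cc1`. Two bonds form in this step, C5-C1 and O4-C2, and the ring closes. N6-O4, C5-N6 and C1-C2 are present on both sides of the arrow as drawn, and each of them ends up in the ring of the product. The alkyne `[CH:2]#[C:1]Cc1ccc(OC)cc1` is the same in all five members: C1 bears a methylene group linked to a benzene ring with a methoxy group opposite, and C2 bears hydrogen.

The group on C5 is what differs from member to member. That group is bound directly to a reacting atom of the ring, and it stays on C5 in the product. Hydrogen stands there in `[CH:5]#[N+:6][O-:4]`, trifluoromethyl in `[O-:4][N+:6]#[C:5]C(F)(F)F`, chloro in `[O-:4][N+:6]#[C:5]Cl`, bromo in `[O-:4][N+:6]#[C:5]Br` and methyl in `C[C:5]#[N+:6][O-:4]`. As drawn, the members fall into three sets by the atom bound to C5: hydrogen itself, carbon in the methyl and trifluoromethyl members, and a halogen in the chloro and bromo members. In every member C5 joins C1 and O4 joins C2.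

How high is the barrier in each member, and what else changes along with it? As to energies, what follows is electronic energy at ωB97M-V/def2-TZVP on geometries from B3LYP-D3(BJ)/def2-SVP in the gas phase wherever nothing else is named, with each barrier counted from the separated molecules. The climb to the saddle point comes out, in rising order of the barrier in electronic energy above the separated molecules at ωB97M-V/def2-TZVP//B3LYP-D3(BJ)/def2-SVP in the gas phase: the chloro member, 10.1 kcal/mol; the bromo member, 11.3 kcal/mol, and the trifluoromethyl member, 12.2 kcal/mol, about the same; the methyl member, 14.6 kcal/mol, and the hydrogen member, 15.5 kcal/mol, about the same. The series covers a range of 5.4 kcal/mol between the lowest and the highest value of the barrier in electronic energy above the separated molecules at ωB97M-V/def2-TZVP//B3LYP-D3(BJ)/def2-SVP in the gas phase in the series.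

Of the other quantities, the energy of the whole step comes up for inspection now. Across the five members the calculation arranges it, in rising order of the reaction energy in electronic energy between the separate, relaxed molecules of the two sides at ωB97M-V/def2-TZVP//B3LYP-D3(BJ)/def2-SVP in the gas phase: the chloro member, -94.9 kcal/mol; the bromo member, -92.1 kcal/mol; the trifluoromethyl member, -90.8 kcal/mol; the methyl member, -83.6 kcal/mol, and the hydrogen member, -83.5 kcal/mol, about the same. Does the reaction energy go along with the barrier here?

Among the five members, in every pair that differs in both, the lower barrier in electronic energy above the separated molecules at ωB97M-V/def2-TZVP//B3LYP-D3(BJ)/def2-SVP in the gas phase goes with the lower reaction energy between the separate, relaxed molecules of the two sides.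

Next comes the geometry of the five saddle points. The optimised structures have C5-C1 at 2.19 Å and O4-C2 at 2.37 Å at the transition state of the hydrogen member, C5-C1 at 2.26 Å and O4-C2 at 2.32 Å at the transition state of the trifluoromethyl member and C5-C1 at 2.30 Å and O4-C2 at 2.36 Å at the transition state of the chloro member. The two remaining saddle points have C5-C1 at 2.29 Å and O4-C2 at 2.33 Å at the transition state of the bromo member and C5-C1 at 2.25 Å and O4-C2 at 2.26 Å at the transition state of the methyl member. Does the C5-C1 distance go along with the barrier?

Among the five members, in every pair that differs in both, the lower barrier in electronic energy above the separated molecules at ωB97M-V/def2-TZVP//B3LYP-D3(BJ)/def2-SVP in the gas phase goes with the longer C5-C1 distance at the transition state; in two further pairs the barrier differs though that distance does not.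

By bond order is meant the Wiberg bond order in the IAO basis, at B3LYP-D3(BJ)/def2-SVP. On that measure, the transition state is early in all five members. How far have the two new bonds come at that point? In the calculation, the two forming bonds have made 17% of their change in bond order on average at the transition state of the chloro member, and the two forming bonds have made 21% of their change in bond order on average at the transition state of the methyl member. Beside these stand the other three: the two forming bonds have made 20% of their change in bond order on average at the transition state of the hydrogen member, the two forming bonds have made 20% of their change in bond order on average at the transition state of the trifluoromethyl member, and the two forming bonds have made 18% of their change in bond order on average at the transition state of the bromo member.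

How evenly do the two new bonds change? The optimised saddle points carry a synchronicity of 0.87 at the transition state of the hydrogen member, a synchronicity of 0.91 at the transition state of the trifluoromethyl member and a synchronicity of 0.93 at the transition state of the chloro member. The remaining two carry a synchronicity of 0.94 at the transition state of the bromo member and a synchronicity of 0.94 at the transition state of the methyl member. Taken bond by bond, C5-C1 and O4-C2 are about equally far along at the transition state of the methyl member, and C5-C1 and O4-C2 are about equally far along at the transition state of the bromo member. For the two remaining cases of this kind, at the transition state of the trifluoromethyl member, C5-C1 and O4-C2 are about equally far along, and C5-C1 and O4-C2 are about equally far along at the transition state of the chloro member.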